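In `C[C:9]#[CH:8].Fc1ccccc1[S:1][OH:3]>>C/[CH:9]=[CH:8]/[S@@:1](c1ccccc1F)=[O:3]`, a methyl group sits on C9 of the alkyne and a hydrogen on its terminal carbon C8, while S1 of the sulfenic acid carries an aryl ring with a fluorine ortho to sulfur and the hydroxyl oxygen O3, which holds H3. The step drawn here, read from left to right, is a syn addition of a sulfenic acid to an alkyne over five centres, giving the vinyl sulfoxide. H3 passes from O3 to C9: the O3-H3 bond breaks and the C9-H3 bond forms. S1 attaches to the terminal carbon, where the C8-S1 bond forms. The C9-C8 triple bond of the alkyne is drawn as a double bond in the product. C9 then bears the methyl group and the former H3, and C8 bears its own hydrogen and S1. Across that double bond, the methyl group and S1 are drawn trans, which places H3 and S1 cis. The sulfur-oxygen bond, single in the acid, is drawn double in the product, and O3 carries no hydrogen there. S1 is a stereocentre in the product, drawn as one configuration. The barriers told here are electronic energies, all at B3LYP-D3(BJ)/def2-SVP; the zero of every barrier is the separated molecules; no structure was relaxed in a solvent model: each such model acts on the gas-phase geometries as they are. In the gas phase this step's barrier is 11.2 kcal/mol; in a conductor-like polarizable continuum model of toluene it is 13.4 kcal/mol, and the shift is +2.2 kcal/mol. Across the 338 steps counted in this class, eight of ten shifts lie from +1.4 kcal/mol to +2.1 kcal/mol, around a median of +1.8 kcal/mol; this step is one of the counted; it lies above that span. For a further step that belongs to this class, to get the barrier in the conductor-like model of toluene, add 1.8 kcal/mol to the one in the gas phase; the margin on that is 0.4 kcal/mol, the farthest that the span runs from its median; that margin is on the change of medium alone. For the step at hand, 11.2 kcal/mol plus 1.8 kcal/mol gives 13.0 kcal/mol, while the conductor-like model of toluene gives 13.4 kcal/mol, and that leaves 0.4 kcal/mol, inside the margin; without the 1.8 kcal/mol of the rule the gap is 2.2 kcal/mol; the margin goes by the span's longer side, so a step past the end that lies nearer the median may still be inside it.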